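What sits at the reacting atoms? Here is the drawing: `[O:6]([C:3](C)=[O:8])[C@H:5]1[CH2:1][C@H](Nc2ccc(cc2C1)OC(F)(F)F)c1sc(cc1)C>>[O:6]=[C:3]([OH:8])C.C1[CH:5]=[CH:1][C@@H](c2sc(C)cc2)Nc2ccc(cc21)OC(F)(F)F`. C5 carries the ester oxygen O6, and O6 is bonded to C3, which bears a methyl group and the carbonyl oxygen O8. Beside C5 stands C1, a ring methylene that holds H1. The other ring neighbour of C5 is a methylene on the benzene ring. The ring neighbour of C1 is the carbon that bears the ring nitrogen and the methylthienyl group.

This is a loss of acetic acid from an acetate.

Which bonds must change? O8-H1 forms, and O6-C5 and C1-H1 break. C3-O8 becomes single, C3-O6 becomes a double bond and C5-C1 becomes a double bond.

What would one expect from the structures alone? The forecaster pictured O8 reaching back to take H1 from C1. It reasoned that C5 would carry positive charge at the transition state and that the acetate unit would carry negative charge. The forecaster judged that a secondary centre would help with that charge, but that no conjugating group would stand directly on C5. The ring was thought to be flexible enough to bring the acetate and H1 together. The forecaster reasoned that the barrier would reflect a strong carbon-oxygen bond breaking in the gas phase, with nothing there to support the charge separation. The forecaster expected H1 between C1 and O8, and it reasoned that the basic oxygen of the developing acetate would hold H1 slightly nearer O8.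

None of that is evidence yet, so the distances have to be known. The calculation shows an O6-C5 length of 1.45 Å at the reactant end and a C1-H1 distance of 1.09 Å at the start of the path. The acid among the products carries O8-H1 of length 0.97 Å in the path's last minimum.

How far apart are these atoms at the transition state? The computed structure has O8-H1 of length 1.29 Å and O6-C5 at 2.00 Å and C1-H1 at 1.33 Å at the saddle. The guess of 1.28 Å for O8-H1 came out 0.01 Å too short. As for the bond from C1 to the hydrogen, the forecast of 1.33 Å for C1-H1 was right to the printed digit.

A second measure is needed for each bond. Bond orders are of Wiberg's kind, from GFN2-xTB. What does it say about the hydrogen? The computed structure has C1-H1 with a bond order of 0.44 in the transition structure and O8-H1 with a bond order of 0.38. At the ester carbon stand C3-O8 with a bond order of 1.40 and C3-O6 with a bond order of 1.49. The remaining two bonds show O6-C5 with a bond order of 0.32 and C5-C1 with a bond order of 1.37.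

Only the energy remains, and its source has to be known before it is read. A neural network potential named OrbMol v2 produced the coordinates and energies. The potential imitates ωB97M-V with def2-TZVPD. A small network taught on like steps at the potential's target DFT level adjusted the electronic energies and left the geometries unchanged. Energies are gas-phase electronic energy, measured from the path's first minimum.

How high does the barrier lie? This step faces a 41.7 kcal/mol barrier. The blind guess of 46.0 kcal/mol for the barrier ended up 4.3 kcal/mol too high. The barrier is that of a single starting conformer.

And where does the step end? The calculation assigns it a 5.7 kcal/mol reaction energy from one end of the path to the other, where the products stay together as one complex. Zero-point energy is left out of the electronic energies, and a hydrogen moves in this step.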